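`C[C@@H](O)[C@@H:8]1[O:5][CH2:1]1`

Let us write the bonds on the board. C8-H1 forms, C1-H1 breaks and C8-C1 breaks, all in the same step. We start from `C[C@@H](O)[C@@H:8]1[O:5][CH2:1]1`, a three-membered ring made of C8, O5 and C1, with a side chain on C8 that carries a hydroxyl group and a methyl group. We end at `C[C@@H](O)[CH2:8][O+:5]=[CH-:1]`, an open chain. In it C8 holds the former H1 and stays bonded to O5, while C1 is attached to O5 alone and is drawn with a formal negative charge next to a formal positive charge on O5. C1-O5 is drawn single on the left and rises to a double bond on the right.

So H1 leaves C1 and arrives at the neighbouring carbon C8 while the link between these two carbons opens. At the saddle point the reacting atoms form a ring of three atoms.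

Now we need energies, and for those we need a convention: what follows is electronic energy at B3LYP-D3(BJ)/def2-SVP in the gas phase wherever nothing else is named, with each barrier counted from the minimum at the reactant end of the path. The saddle point and the minima on both sides of it are optimised at that level, and every other level on our board is a single point on those structures.

What do we want to know? How high is the climb from the epoxide to this saddle point? How much does that number move when the dispersion term is taken away? How much does it move when we go over to the third level? And where does the open product lie relative to the ring?

We begin with the climb, for which the calculation gives a 79.4 kcal/mol barrier in electronic energy above the minimum at the reactant end of the path at B3LYP-D3(BJ)/def2-SVP in the gas phase. For the product side it gives a reaction energy of 46.3 kcal/mol in electronic energy between the minima at the two ends of the path at B3LYP-D3(BJ)/def2-SVP in the gas phase.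

Next we take away the dispersion term and find a 79.7 kcal/mol barrier in electronic energy above the minimum at the reactant end of the path at B3LYP/def2-SVP//B3LYP-D3(BJ)/def2-SVP in the gas phase. As for the difference, at B3LYP-D3(BJ)/def2-SVP, in electronic energy, the D3(BJ) dispersion term moves the barrier, counted from the minimum at the reactant end of the path, by 0.3 kcal/mol, which counts as about the same. The product side comes out as a reaction energy of 46.3 kcal/mol in electronic energy between the minima at the two ends of the path at B3LYP/def2-SVP//B3LYP-D3(BJ)/def2-SVP in the gas phase.

Then the third level, where the calculation gives a 79.0 kcal/mol barrier in electronic energy above the minimum at the reactant end of the path at M06-2X/def2-TZVP//B3LYP-D3(BJ)/def2-SVP in the gas phase, and for the product side a reaction energy of 49.7 kcal/mol in electronic energy between the minima at the two ends of the path at M06-2X/def2-TZVP//B3LYP-D3(BJ)/def2-SVP in the gas phase. For the barrier, set against B3LYP-D3(BJ)/def2-SVP, M06-2X/def2-TZVP//B3LYP-D3(BJ)/def2-SVP moves the barrier, counted from the minimum at the reactant end of the path, by 0.4 kcal/mol, which counts as about the same, both in electronic energy in the gas phase.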